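For the step `C/C(C1CCC1)=[C:4]1/[CH2:1][C:5](=O)[O:9]1>>CC(C1CCC1)=[C:4]=[O:9].O=[C:5]=[CH2:1]`, which bonds between the labelled atoms are broken, which are made, and what stands on each side? As drawn, from left to right, this step is a [2+2] cycloreversion of a 4-alkylidene beta-lactone to two ketenes.

C1-C4 and C5-O9 break. These two bonds lie opposite each other in the four-membered ring of the reactant, whose ring atoms are C1, C4, C5 and O9. No new pair of atoms is joined on the product side: C1-C5 rises to a double bond, and O9-C4 rises to a double bond. The reactant is a single molecule. C4 carries a double bond out of the ring to a carbon bearing a methyl group and a cyclobutyl group. C1 is a methylene carbon with two hydrogens. C5 is a carbonyl carbon, doubly bonded to an oxygen outside the ring, and O9 is the ring oxygen. The product side holds two molecules, each of them a ketene, in which a carbon-carbon double bond and a carbon-oxygen double bond meet at one carbon. That carbon is C4 in the first product, which bears the methyl and cyclobutyl groups on its terminal carbon and has O9 as its oxygen. In the second product, the unsubstituted ketene, that carbon is C5, and C1 is the methylene end.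

In this class one molecule becomes two; for both reaction energies the reactant side's energy is taken off the product side's: a difference between the separate, relaxed molecules of the two sides; the geometries, the harmonic frequencies and the energies all come from one level, B3LYP-D3(BJ)/def2-SVP in the gas phase. A correction of -4.9 kcal/mol leads from this step's reaction energy of 30.6 kcal/mol in electronic energy to 25.7 kcal/mol with zero-point energy. Zero-point energy is what vibrations hold even at absolute zero; where one molecule splits, some of its vibrations turn into translation and rotation of the two parts, which takes from the product side's zero-point energy. Across all classes, over 8,144 computed steps in which one molecule becomes two (none larger than 24 non-hydrogen atoms), the middle one of the corrections is -3.8 kcal/mol; four in five stay between -5.0 kcal/mol and -2.4 kcal/mol; where no class is known, take 3.8 kcal/mol off the electronic reaction energy and keep a margin of 1.4 kcal/mol. Among 54 counted steps of this class the median correction is -4.9 kcal/mol; -5.3 kcal/mol to -4.5 kcal/mol holds four in five; this step lies inside that range. The class's rule gives a further step's reaction energy with zero-point energy as its electronic reaction energy less 4.9 kcal/mol, give or take 0.4 kcal/mol (how far that range reaches from its median); the margins told here describe the correction's spread, not the reaction energy's accuracy. For this step the coarser estimate is 26.8 kcal/mol, the computed value 25.7 kcal/mol: 1.1 kcal/mol away, inside the coarser rule's margin of 1.4 kcal/mol. With the class's median, 30.6 kcal/mol less 4.9 kcal/mol, the estimate for this step, 25.7 kcal/mol, meets the computed value to the tenth; of the two the class's rule lands nearer.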